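`CS[C@H]1C[C@H:4]2[N:1]=[N:2][C@:9]1(C)[N:3]=[N:7]2`

C9-N3 and N7-C4 are the bonds to look for in this drawing: `CS[C@H]1C[C@H:4]2[N:1]=[N:2][C@:9]1(C)[N:3]=[N:7]2>>CS[C@H]1C[CH:4]=[N:1][N:2]=[C:9]1C.[N:7]#[N:3]`. The step drawn here, read from left to right, is a retro-Diels-Alder loss of dinitrogen from the bicyclic adduct of an azine and an alkene.

The reactant is a bicycle of eight ring atoms, with C4 and C9 as its two bridgeheads. Three bridges of two atoms each join them: N1 and N2, double-bonded to each other; N3 and N7, double-bonded in the same way; and a two-carbon bridge made of a methylene and a carbon that bears the methylthio group. That methylene is bonded to C4, and the carbon with the methylthio group is bonded to C9. C4 carries a hydrogen and C9 carries a methyl group.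

On the product side, C9-N3 is gone and N7-C4 is gone, which takes the bridge of N3 and N7 out of the bicycle. That pair of nitrogens comes off as dinitrogen, and N3-N7 becomes its triple bond. The other product is a six-membered ring of C4, N1, N2, C9 and the two bridge carbons. In this ring C9-N2 rises to a double bond, C4-N1 rises to a double bond, and N1-N2 drops to a single bond. Neither product has a bond between two atoms that were unjoined in the reactant.

The geometries come from B3LYP-D3(BJ)/def2-SVP and stay the same at both levels; all energies are electronic energies in the gas phase; a reaction energy is the difference between the separate, relaxed molecules of the two sides. At M06-2X/def2-TZVP this step's reaction energy is -39.2 kcal/mol; at ωB97M-V/def2-TZVP it is -37.0 kcal/mol; that is a shift of +2.2 kcal/mol. In this class, with 538 steps counted, the median shift is +2.1 kcal/mol and eight of ten fall between +1.8 kcal/mol and +2.5 kcal/mol; this step, one of those counted, lies inside that span. For a further step of this class, the class's rule gives its reaction energy at ωB97M-V/def2-TZVP as the one at M06-2X/def2-TZVP plus 2.1 kcal/mol, allowing 0.4 kcal/mol, as far as that span reaches from the median; the margin is on the shift between the two levels alone, not on how accurate either level is. Worked on this step, -39.2 kcal/mol plus 2.1 kcal/mol makes -37.1 kcal/mol; the calculation at ωB97M-V/def2-TZVP has -37.0 kcal/mol, a gap of 0.1 kcal/mol, inside the margin.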